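The question: starting from the structures, what barrier and what transition state belong to the step `C[N:6]1[C:7](=[O:9])[C:3](=O)[CH:1]=[C:4]1c1ccccc1F>>C/[N:6]=[C:4](\c1ccccc1F)[CH:1]=[C:3]=O.[C-:7]#[O+:9]`?

The forecaster could see the structures, the bonds that change, the level and the medium; it could see no number of the calculation. The step drawn here, read from left to right, is a loss of carbon monoxide from a pyrrole-2,3-dione to an imidoylketene.

The ring of `C[N:6]1[C:7](=[O:9])[C:3](=O)[CH:1]=[C:4]1c1ccccc1F` has five atoms: N6, C7, C3, C1 and C4. C7 carries O9 and is bonded to N6 and to C3, and C3 carries a carbonyl oxygen of its own. N6 bears the methyl group, and C4 bears the fluorophenyl ring. Two bonds break, N6-C7 and C7-C3, and C7 leaves with O9 as `[C-]#[O+]`. The four ring atoms that remain, N6, C4, C1 and C3, make up the chain of `C/[N:6]=[C:4](/[CH:1]=[C:3]=O)c1ccccc1F`, with C3 as the ketene carbon. N6-C4 rises to a double bond, C3-C1 rises to a double bond, C7-O9 rises to a triple bond, and C1-C4 drops to a single bond. The methyl group stays on N6, and the fluorophenyl ring stays on C4.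

The forecaster reasoned that C7-C3 joined two carbonyl carbons and was a weak link. It expected the stretching of this bond to build the ketene at C3 directly. The forecaster judged N6-C7 to be an amide bond reinforced by the lone pair on N6. It argued that N6 would stay bonded to C7 until late in the step. C7-C3 should therefore be long at the transition state, and N6-C7 should be stretched only a little beyond its starting length. The forecaster pictured a central transition state. The skeleton should be intermediate in geometry between reactant and product. The forecaster reasoned that a step of this type needed strong heating, and it judged the height of the barrier from that.

Now the calculation, taken in the order of the questions: the two breaking bonds, then the look of the transition state, then the energy. The optimised reactant has an N6-C7 distance of 1.40 Å at the reactant end of the path and a C7-C3 distance of 1.57 Å. Next comes an N6-C7 distance of 2.08 Å at the transition state. The forecast of 1.55 Å for N6-C7 came out 0.53 Å too short. Beside it stands a C7-C3 distance of 2.29 Å. The forecast of 2.15 Å for C7-C3 came out 0.14 Å too short, which counts as a hit. The path runs in one stage.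

How far have the bonds come at that point? By bond order is meant the Wiberg bond order in the IAO basis, by charge the IAO charge, at B3LYP-D3(BJ)/def2-SVP. Of the two breaking bonds, the bond order of C7-C3 at the transition state, 0.23, is smaller than that of N6-C7, 0.33. N6-C7 has covered 73% of the way to its product bond order at the transition state, and C7-C3 has covered 73% of the way to its product bond order. The step has a synchronicity of 1.00 at the transition state. Among the ring atoms that remain, the computed structure has a bond order of 1.68 for N6-C4 at the transition state, a bond order of 1.52 for C3-C1 and a bond order of 1.14 for C1-C4. The leaving unit has a bond order of 2.32 for C7-O9.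

Charges complete the account of the structure. C7 carries a charge of 0.37 e on C7 at the reactant end of the path and then a charge of 0.17 e on C7 at the transition state. C3 carries a charge of 0.31 e on C3 at the reactant end of the path and then a charge of 0.44 e on C3 at the transition state. N6 carries a charge of -0.16 e on N6 at the reactant end of the path and then a charge of -0.22 e on N6 at the transition state. On average the two breaking bonds stand at 73% of their change in bond order. The blind forecast that the transition state would be central does not hold: this is a late transition state.

How high is the saddle point? Energies are given in electronic energy at ωB97M-V/def2-TZVP//B3LYP-D3(BJ)/def2-SVP in the gas phase, unless something else is named, and a barrier is counted from the minimum at the reactant end of the path. The step as a whole carries a 28.4 kcal/mol reaction energy in electronic energy between the minima at the two ends of the path at ωB97M-V/def2-TZVP//B3LYP-D3(BJ)/def2-SVP in the gas phase. With the saddle point and the minima on both sides kept as optimised at B3LYP-D3(BJ)/def2-SVP, the barrier in electronic energy above the minimum at the reactant end of the path in the gas phase comes to 44.9 kcal/mol at B3LYP-D3(BJ)/def2-SVP, 43.1 kcal/mol at B3LYP/6-31G(d), 45.0 kcal/mol at M06-2X/6-31G(d), 51.0 kcal/mol at ωB97X-D/def2-SVP and 43.1 kcal/mol at ωB97M-V/def2-TZVP. The blind forecast of 36.0 kcal/mol for the barrier in electronic energy above the minimum at the reactant end of the path at ωB97M-V/def2-TZVP//B3LYP-D3(BJ)/def2-SVP in the gas phase came out 7.1 kcal/mol too low.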